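The cyanomethyl member is `N#CC/[CH:6]=[CH:4]/[CH2:8][B:7](Cl)Cl>>N#CC[C@H:6]([CH:4]=[CH2:8])[B:7](Cl)Cl`, and the 3-cyanophenyl member is `N#Cc1cccc(/[CH:6]=[CH:4]/[CH2:8][B:7](Cl)Cl)c1>>N#Cc1cccc([C@H:6]([CH:4]=[CH2:8])[B:7](Cl)Cl)c1`. As drawn, from left to right, either reaction is a 1,3-borotropic shift of an allylboron compound.

The core is the same in the two reactions. Boron B7 carries two chlorine atoms and sits on the methylene carbon C8; C8 is joined to C4, and C4 is double-bonded to C6, which carries one hydrogen. Each starting molecule has a three-carbon allyl chain with the boron at one end and the varied group at the other. In each reaction the boron passes from one end of that chain to the other. The B7-C6 bond forms and the B7-C8 bond breaks. C4-C6 drops to a single bond, and C8-C4 rises to a double bond.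

The one group that is changed stands directly on C6, the atom that takes up the boron. In the cyanomethyl member it is a methylene carbon bearing a cyano group. In the 3-cyanophenyl member it is a benzene ring joined to C6 through one ring carbon, with the cyano group meta to that carbon. Each product ends in a terminal methylene, C8, and C6 is a saturated carbon holding one hydrogen, B7, C4 and the changed group. C6 is a stereocentre in each product as drawn.

Both members' barriers are counted from the reactant at its lowest located minimum; one set of geometries, from B3LYP-D3(BJ)/def2-SVP, serves both levels; the numbers compared are electronic energies in the gas phase; gaps of 1.0 kcal/mol or less are left uncalled. The cyanomethyl member's barrier stands at 27.1 kcal/mol and the 3-cyanophenyl member's at 28.8 kcal/mol at B3LYP/def2-SVP; the gap is 1.7 kcal/mol, and the lower barrier is the cyanomethyl member's. At B3LYP-D3(BJ)/def2-SVP one finds a barrier of 24.7 kcal/mol for the cyanomethyl member and of 26.2 kcal/mol for the 3-cyanophenyl member; the cyanomethyl member's is the lower by 1.5 kcal/mol. Going from B3LYP/def2-SVP to B3LYP-D3(BJ)/def2-SVP, the barrier of the cyanomethyl member moves by -2.4 kcal/mol, that of the 3-cyanophenyl member by -2.6 kcal/mol; taken as the 3-cyanophenyl member's barrier less the cyanomethyl member's, the gap is +1.7 kcal/mol at B3LYP/def2-SVP and +1.5 kcal/mol at B3LYP-D3(BJ)/def2-SVP, a move of 0.2 kcal/mol. Among 130 counted pairs that 95 reactions of the class form, the median size of a barrier's move is 2.5 kcal/mol, that of a gap's move 0.6 kcal/mol; 1.1 kcal/mol or less is the move of eight gaps in ten; of the 90 pairs whose gap is called at B3LYP/def2-SVP, the order at B3LYP-D3(BJ)/def2-SVP is the same in 83, the reverse in none and too close to call in 7; this pair is among those counted. If a further pair of this class is in question, what the gap is at B3LYP/def2-SVP serves as the estimate at B3LYP-D3(BJ)/def2-SVP, and eight of ten stay within 1.1 kcal/mol of that; a barrier by itself moves by 2.5 kcal/mol in the median, at least twice as far as a gap (0.6 kcal/mol); how true either level is lies outside these numbers. For this pair the gap's move is 0.2 kcal/mol: within the 1.1 kcal/mol that covers eight cases of ten; the pair's order holds: the cyanomethyl member has the lower barrier at B3LYP/def2-SVP and at B3LYP-D3(BJ)/def2-SVP.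

How often such an estimate holds was counted on some computed cases of the class; for further cases it may hold less often.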